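A: Which bonds have to break and which have to form in `COC[C:7]1=[C:3](C)[N:9](C)[C:4](=[O:8])[C:6]1=O>>COC[C:7](/[C:3](C)=[N:9]/C)=[C:6]=O.[C-:4]#[O+:8]`?

B: Two bonds break, N9-C4 and C4-C6. The step drawn here, read from left to right, is a loss of carbon monoxide from a pyrrole-2,3-dione to an imidoylketene. The reactant `COC[C:7]1=[C:3](C)[N:9](C)[C:4](=[O:8])[C:6]1=O` is a five-membered ring of one nitrogen and four carbons. N9 is the ring nitrogen; it carries a methyl group and is bonded to C3 and to C4. C4 is a carbonyl carbon, double-bonded to O8, and its neighbour C6 is a second carbonyl carbon, whose oxygen bears no label. C6 is bonded to C7, and C7 is double-bonded to C3. C7 bears the methoxymethyl group, and C3 bears a methyl group. Losing both of its ring bonds frees C4 with O8 as `[C-:4]#[O+:8]`, with a formal negative charge on C4, a formal positive charge on O8 and a triple bond between them. The other product, `C/[N:9]=[C:3](\C)[C:7](=[C:6]=O)COC`, is an open chain. No pair of atoms is newly joined in it. N9-C3 rises to a double bond, giving the imidoyl end of the chain. C6-C7 rises to a double bond, and C7-C3 drops to a single bond. C6, double-bonded to its oxygen and to C7, is the ketene carbon.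

Electronic energies in the gas phase are used throughout; one set of geometries, optimised at B3LYP-D3(BJ)/def2-SVP, serves both levels; by reaction energy is meant the difference between the separate, relaxed molecules of the two sides. At B3LYP-D3(BJ)/def2-SVP this step's reaction energy is 44.1 kcal/mol; at ωB97M-V/def2-TZVP it is 33.3 kcal/mol: a shift of -10.8 kcal/mol. Within the class, over 226 counted steps, shifts run from -11.2 kcal/mol to -9.6 kcal/mol in eight cases of ten, with a median of -10.5 kcal/mol; this step, one of those counted, lies inside that span. On a further step of the class, its reaction energy at B3LYP-D3(BJ)/def2-SVP less 10.5 kcal/mol stands for the one at ωB97M-V/def2-TZVP, usually to within 0.9 kcal/mol, that span's farthest reach from its median; the margin is on the shift between the two levels alone, not on how accurate either level is. Worked on this step, 44.1 kcal/mol less 10.5 kcal/mol makes 33.6 kcal/mol, where ωB97M-V/def2-TZVP gives 33.3 kcal/mol, a gap of 0.3 kcal/mol, inside the margin.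

How often such an estimate holds was counted on some computed cases of the class; for further cases it may hold less often.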